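`CC[S:1]([CH2:7][CH3:8])=[N:2]S(=O)(=O)c1c(F)c(F)c(F)c(F)c1F`

One bond has to be made and two have to be broken: H8-N2 forms, and H8-C8 and C7-S1 break, in `CC[S:1]([CH2:7][CH3:8])=[N:2]S(=O)(=O)c1c(F)c(F)c(F)c(F)c1F>>[CH2:8]=[CH2:7].CC[S:1][NH:2]S(=O)(=O)c1c(F)c(F)c(F)c(F)c1F`. The step drawn here, read from left to right, is a syn elimination of a sulfilimine over five centres, the nitrogen taking the beta hydrogen, giving an alkene and a sulfenamide. The reactant, `CC[S:1]([CH2:7][CH3:8])=[N:2]S(=O)(=O)c1c(F)c(F)c(F)c(F)c1F`, is a sulfilimine: S1 carries two ethyl groups and is drawn with a double bond to N2, and N2 carries a sulfonyl group. The sulfonyl sulfur bears two oxygen atoms, each drawn with a double bond, and a pentafluorophenyl group, a six-membered aromatic ring with a fluorine atom on each of the five carbons beside the one bonded to sulfur. One of the two ethyl groups is the reacting one. Its methylene carbon, C7, is bonded to S1, and its methyl carbon, C8, stands beta to S1 and carries H8 and two further hydrogens. The five centres are S1, N2, H8, C8 and C7. Two molecules stand on the product side. One is ethene, `[CH2:8]=[CH2:7]`, built from C7 and C8 with two hydrogens on each carbon. In it, C8-C7 rises to a double bond. The other is the sulfenamide `CC[S:1][NH:2]S(=O)(=O)c1c(F)c(F)c(F)c(F)c1F`. In this molecule S1 has two neighbours, an ethyl group and N2, and the sulfur-nitrogen bond is drawn single. N2 has three neighbours: S1, the sulfonyl sulfur and the former H8, which passes to it from C8. No atom in the three structures bears a formal charge as drawn. All energies are electronic energies in the gas phase; the two levels differ in how the energy is computed, not in the structures: the geometries are those of B3LYP-D3(BJ)/def2-SVP; reaction energies are differences between the separate, relaxed molecules of the two sides. For this step the calculation gives a reaction energy of 3.5 kcal/mol at B3LYP-D3(BJ)/def2-SVP and of 7.8 kcal/mol at ωB97M-V/def2-TZVP; that is a shift of +4.3 kcal/mol. Among the 95 steps counted for this class, the same change of level shifts the reaction energy by +4.6 kcal/mol in the median, by +3.8 kcal/mol to +5.8 kcal/mol in eight of ten; this step, one of those counted, lies inside that span. Given a further step of the class, the class's rule gives that step's reaction energy at ωB97M-V/def2-TZVP as the one at B3LYP-D3(BJ)/def2-SVP plus 4.6 kcal/mol, with a margin of 1.2 kcal/mol, as far as that span reaches from the median; that margin is on the change of level alone. Applied to this step, the rule turns 3.5 kcal/mol into 8.1 kcal/mol (plus 4.6 kcal/mol); the value computed at ωB97M-V/def2-TZVP is 7.8 kcal/mol, 0.3 kcal/mol away, inside the margin; if the 4.6 kcal/mol is left out, the gap comes to 4.3 kcal/mol.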